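What has to be known at the outset is which atoms make up the ring in which the bonds change: in `Clc1ccc([N:4]=[N+:3]=[N-:6])cc1.O=C1OC[CH:9]=[CH:1]1>>O=C1OC[C@H:9]2[N:4](c3ccc(Cl)cc3)[N:3]=[N:6][C@@H:1]12` the reacting atoms at the saddle point form a ring of five atoms, N4, N3, N6, C1 and C9.

The step drawn here, read from left to right, is a 1,3-dipolar cycloaddition of an azide to an alkene.

Check this against the drawing. N4 carries the chlorophenyl ring and N6 is the terminal nitrogen of the azide, with N3 between them. C1 stands next to the carbonyl carbon of the lactone, C9 next to its methylene group. Two bonds form, N4-C9 and N6-C1. N4-N3 and C9-C1 each drop to a single bond.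

Where does the geometry come from? The saddle point and the minima on both sides were optimised at B3LYP-D3(BJ)/def2-SVP, and each of the other levels is a single point on those geometries. That leaves questions open. How far does the barrier differ when the level changes? Which way does each shift go? How high is the barrier at each level, and what reaction energy stands beside it?

The level is B3LYP-D3(BJ)/def2-SVP in the gas phase, the energies are given in electronic energy and a barrier is counted from the separated molecules, unless something else is named.

A sceptic begins with the differences, level by level. Take M06-2X/6-31G(d) and ask what it does to the barrier. In the calculation, from B3LYP-D3(BJ)/def2-SVP to M06-2X/6-31G(d)//B3LYP-D3(BJ)/def2-SVP the barrier, counted from the separated molecules, rises by 2.9 kcal/mol; both barriers are in electronic energy in the gas phase. What, then, of M06-2X/6-311+G(d,p)? Here from B3LYP-D3(BJ)/def2-SVP to M06-2X/6-311+G(d,p)//B3LYP-D3(BJ)/def2-SVP the barrier, counted from the separated molecules, rises by 4.3 kcal/mol; both barriers are in electronic energy in the gas phase. One level remains. For this one, from B3LYP-D3(BJ)/def2-SVP to ωB97X-D/6-311+G(d,p)//B3LYP-D3(BJ)/def2-SVP the barrier, counted from the separated molecules, rises by 4.6 kcal/mol; both barriers are in electronic energy in the gas phase.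

A shift leaves open where the barrier stands. What are the barriers themselves? The starting point is a barrier that comes to 13.7 kcal/mol in electronic energy above the separated molecules at B3LYP-D3(BJ)/def2-SVP in the gas phase. Next stands a barrier that comes to 16.6 kcal/mol in electronic energy above the separated molecules at M06-2X/6-31G(d)//B3LYP-D3(BJ)/def2-SVP in the gas phase. Then there is a barrier that comes to 18.0 kcal/mol in electronic energy above the separated molecules at M06-2X/6-311+G(d,p)//B3LYP-D3(BJ)/def2-SVP in the gas phase. The third single point gives a barrier that comes to 18.3 kcal/mol in electronic energy above the separated molecules at ωB97X-D/6-311+G(d,p)//B3LYP-D3(BJ)/def2-SVP in the gas phase.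

That covers the saddle point, and the two ends of the path are still to be asked about. What reaction energy belongs to each level? For the step as drawn the calculation finds a reaction energy that comes to -22.1 kcal/mol in electronic energy between the separate, relaxed molecules of the two sides at B3LYP-D3(BJ)/def2-SVP in the gas phase. Next stands a reaction energy that comes to -28.4 kcal/mol in electronic energy between the separate, relaxed molecules of the two sides at M06-2X/6-31G(d)//B3LYP-D3(BJ)/def2-SVP in the gas phase. Then there is a reaction energy that comes to -24.6 kcal/mol in electronic energy between the separate, relaxed molecules of the two sides at M06-2X/6-311+G(d,p)//B3LYP-D3(BJ)/def2-SVP in the gas phase. The remaining single point gives a reaction energy that comes to -25.2 kcal/mol in electronic energy between the separate, relaxed molecules of the two sides at ωB97X-D/6-311+G(d,p)//B3LYP-D3(BJ)/def2-SVP in the gas phase.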